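In `Fc1cc(F)cc([C@:6]23[CH:11]=[CH:3][C@H:2]([CH:7]=[CH:1]2)[CH2:9][CH2:5]3)c1>>Fc1cc(F)cc(-[c:6]2[cH:11][cH:3][cH:2][cH:7][cH:1]2)c1.[CH2:9]=[CH2:5]` two bonds have to be broken, C6-C5 and C2-C9, and every pair of atoms bonded in the products is already bonded in the reactant. The step drawn here, read from left to right, is a retro-Diels-Alder loss of an alkene from a bicyclooctadiene to an arene.

The reactant `Fc1cc(F)cc([C@:6]23[CH:11]=[CH:3][C@H:2]([CH:7]=[CH:1]2)[CH2:9][CH2:5]3)c1` has two bridgehead carbons, C6 and C2, joined by three bridges of two carbons each. One bridge runs through C11 and C3, another through C1 and C7, and the third through C5 and C9. The bridges through C11 and C1 each hold a drawn double bond, C11-C3 and C7-C1. The bridge through C5 is saturated: two methylene groups, C5 and C9, joined by a single bond.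

Breaking C6-C5 and C2-C9 releases that saturated bridge as ethene, `[CH2:9]=[CH2:5]`, and C9-C5 rises to a double bond. The other six carbons, C6, C11, C3, C2, C7 and C1, already form a ring of six in the reactant, and this ring becomes the new benzene ring of `Fc1cc(F)cc(-[c:6]2[cH:11][cH:3][cH:2][cH:7][cH:1]2)c1`. Within it, C6-C11, C6-C1, C3-C2 and C2-C7 are drawn single in the reactant and gain double-bond character, while C11-C3 and C7-C1, drawn double, lose some of theirs.

The two bonds that break do not start from like carbons. C6 carries no hydrogen: besides C11, C1 and C5, it is bonded to a phenyl ring with fluorine atoms at both positions meta to the ring carbon attached to C6. C2 carries a hydrogen in that place. So C6-C5 joins the aryl-bearing bridgehead to a methylene carbon, and C2-C9 joins the hydrogen-bearing bridgehead to a methylene carbon. C5 and C9 each bear two hydrogens, and C11, C3, C7 and C1 each bear one. The aryl group stays on C6 in the product, where it is a substituent of the new ring and the two rings are joined by a single bond.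

At B3LYP-D3(BJ)/def2-SVP in the gas phase: electronic energies, counted from the minimum at the reactant end of the path; a bond's progress is the share made of its change in Wiberg bond order between the path's two ends. 25.6 kcal/mol is the barrier, -12.1 kcal/mol the reaction energy. The saddle point has C6-C5 at 2.16 Å (bond order 0.44) and C2-C9 at 2.02 Å (bond order 0.52). 49%: so far, on the mean, the two breaking bonds have come at the saddle point; over 43 steps of the class, computed alike, the median is 50%, and the middle eight tenths run from 49% to 50%: this step lies at the lower edge of that span. Of these steps the half with a reaction energy of -10.3 kcal/mol or under has its saddle points at a median of 49%, the other half at 50%: in this class the two halves do not part clearly; this step is of the more downhill half. Beside two other classes computed alike, from the most downhill on, each with its median reaction energy and the median of how far the bonds have come at its saddle points: 57 steps of the kind a 1,3-dipolar cycloaddition of an azomethine imine to an alkyne: -58.7 kcal/mol, 24%; this step's own class, 43 steps: -10.3 kcal/mol, 50%; 67 steps of the kind a [1,7]-sigmatropic hydrogen shift: -3.7 kcal/mol, 49%. On the same geometries the more reliable ωB97M-V/def2-TZVP gives this step a barrier of 33.1 kcal/mol and a reaction energy of -6.2 kcal/mol. At ωB97M-V/def2-TZVP the median reaction energy for this step's class would be about -5 kcal/mol in place of -10.3 kcal/mol.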